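In `CCC(=O)/[CH:6]=[CH:9]\C` the propanoyl group sits on C6 and a methyl group sits on C9, and these two groups stand cis across the double bond. In `[CH:4]#[N+:2][CH2-:3]` C4 carries one hydrogen and is triply bonded to N2, which bears a formal positive charge, while C3 is a methylene end with a formal negative charge. Written out, the step is `[CH:4]#[N+:2][CH2-:3].CCC(=O)/[CH:6]=[CH:9]\C>>CCC(=O)[C@H:6]1[CH:4]=[N:2][CH2:3][C@H:9]1C`. As drawn, from left to right, this step is a 1,3-dipolar cycloaddition of a nitrile ylide to an alkene. Bonds C4-C6 and C3-C9 form, C6-C9 drops to a single bond, and C4-N2 drops from a triple to a double bond. The product `CCC(=O)[C@H]1C=NC[C@H]1C` contains a five-membered ring.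

The forecaster reasoned that a nitrile ylide is a high-lying, reactive dipole that pairs favorably with an electron-poor alkene, so the intrinsic barrier should be small. It reasoned that the cis groups on C6 and C9 would push the barrier up again. The forecaster argued that the step would trade a pi bond and the weak bonding of the dipole for two strong carbon-carbon sigma bonds and a carbon-nitrogen double bond. It expected the cis pair and the lost conjugation of the ketone to trim that gain slightly.

How high is the climb? Unless something else is named, barriers are counted from the separated molecules and given in electronic energy, in the gas phase, at ωB97M-V/def2-TZVP//B3LYP-D3(BJ)/def2-SVP. The calculation finds a barrier that comes to 5.2 kcal/mol in electronic energy above the separated molecules at ωB97M-V/def2-TZVP//B3LYP-D3(BJ)/def2-SVP in the gas phase. The blind forecast of 9.0 kcal/mol for the barrier in electronic energy above the separated molecules at ωB97M-V/def2-TZVP//B3LYP-D3(BJ)/def2-SVP in the gas phase came out 3.8 kcal/mol too high.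

The same saddle point can be quoted in other kinds of energy. Zero-point energy brings a barrier that comes to 7.1 kcal/mol in electronic energy with zero-point energy above the separated molecules at ωB97M-V/def2-TZVP//B3LYP-D3(BJ)/def2-SVP in the gas phase. The enthalpy of activation is the enthalpy of the transition state minus that of the reactants, with zero-point and thermal energy included. Here the enthalpy count brings a barrier that comes to 6.3 kcal/mol in enthalpy above the separated molecules at ωB97M-V/def2-TZVP//B3LYP-D3(BJ)/def2-SVP in the gas phase. The free-energy count has a barrier that comes to 19.0 kcal/mol in free energy (harmonic, 1 atm) above the separated molecules at ωB97M-V/def2-TZVP//B3LYP-D3(BJ)/def2-SVP in the gas phase. The Grimme treatment of the low modes gives a barrier that comes to 19.5 kcal/mol in free energy (low modes after Grimme, 1 atm) above the separated molecules at ωB97M-V/def2-TZVP//B3LYP-D3(BJ)/def2-SVP in the gas phase. A change of standard state gives a barrier that comes to 17.1 kcal/mol in free energy (harmonic, 1 M) above the separated molecules at ωB97M-V/def2-TZVP//B3LYP-D3(BJ)/def2-SVP in the gas phase. With both changes the figure is a barrier that comes to 17.6 kcal/mol in free energy (low modes after Grimme, 1 M) above the separated molecules at ωB97M-V/def2-TZVP//B3LYP-D3(BJ)/def2-SVP in the gas phase.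

The count can also start from the complex that the two partners form. From that zero the path shows a barrier that comes to 10.7 kcal/mol in electronic energy above the complex of the two partners at ωB97M-V/def2-TZVP//B3LYP-D3(BJ)/def2-SVP in the gas phase. The free-energy count from the same zero has a barrier that comes to 13.9 kcal/mol in free energy (harmonic, 1 atm) above the complex of the two partners at ωB97M-V/def2-TZVP//B3LYP-D3(BJ)/def2-SVP in the gas phase. Counted from the complex of the two partners the barrier in electronic energy at B3LYP-D3(BJ)/def2-SVP in the gas phase is 6.5 kcal/mol higher than counted from the separated molecules. Keep basis-set superposition in mind: with a double-zeta basis, partners that sit close use each other's basis functions, so the complex and the saddle point both come out a few kcal/mol too low relative to the separated molecules.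

The step ends in a reaction energy that comes to -73.4 kcal/mol in electronic energy between the separate, relaxed molecules of the two sides at ωB97M-V/def2-TZVP//B3LYP-D3(BJ)/def2-SVP in the gas phase. The blind forecast of -53.0 kcal/mol for the reaction energy in electronic energy between the separate, relaxed molecules of the two sides at ωB97M-V/def2-TZVP//B3LYP-D3(BJ)/def2-SVP in the gas phase came out 20.4 kcal/mol too high. The path shows a reaction energy that comes to -67.9 kcal/mol in electronic energy between the minima at the two ends of the path at ωB97M-V/def2-TZVP//B3LYP-D3(BJ)/def2-SVP in the gas phase. The geometry method finds a reaction energy that comes to -59.4 kcal/mol in electronic energy between the minima at the two ends of the path at B3LYP-D3(BJ)/def2-SVP in the gas phase.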